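`N=[C:7]=[NH:3].[NH2:2][CH:1]=[O:4]>>[H]/N=[C:7](\[O:4]/[CH:1]=[N:2]\[H])[NH2:3]`

Two new bonds, N3-H2 and C7-O4, form, and one bond, N2-H2, breaks, read straight off the drawing. A primary amide with a hydrogen on its carbonyl carbon meets a cumulene whose central carbon carries two doubly bonded nitrogens. The reacting atoms close a ring of six at the transition state. By name, partner A is `[NH2:2][CH:1]=[O:4]`, which bears C1, N2, O4 and H2, and partner B is `N=[C:7]=[NH:3]`, which bears N3 and C7. In the calculation the reactant end of the path is one complex in which the two partners lie side by side.

Reactant end of the path, transition state, product end: in that order, the Wiberg orders (IAO basis, at B3LYP-D3(BJ)/def2-SVP) of the bonds that change: N3-H2 0.00, 0.56, 0.91; C7-O4 0.00, 0.20, 0.95; N2-H2 0.90, 0.29, 0.00; C1-N2 1.28, 1.42, 1.96; C1-O4 1.70, 1.50, 1.00; C7-N3 1.92, 1.54, 1.13.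

N2-H2 is the bond from the amide nitrogen to the hydrogen that crosses over, and C7-O4 joins the carbonyl oxygen to the central carbon of the cumulene; the calculation finds that at the transition state N2-H2, which breaks, has gone through 68% of its change in bond order, the most among the bonds that form or break, and C7-O4, which forms, through 21%, the least. The transition state has a single imaginary frequency of 817i cm-1; of the stretching of the three forming and breaking bonds in that mode N2-H2 makes up the largest share, 57%. Partner A holds the amide group with its nitrogen, carbon and oxygen in a row, and to reach its shape at the transition state partner A needs 68.1 kcal/mol of electronic energy and partner B 10.6 kcal/mol at B3LYP-D3(BJ)/def2-SVP in the gas phase: the larger part of the distortion is partner A's. Against that cost the two bent molecules show an electronic interaction energy of -41.7 kcal/mol between the two distorted partners at the transition state at B3LYP-D3(BJ)/def2-SVP in the gas phase.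

Atom by atom, the IAO charge, at B3LYP-D3(BJ)/def2-SVP, in e at the reactant end of the path, the transition state, the product end: H2 0.28, 0.28, 0.27; N2 -0.46, -0.59, -0.45; C1 0.32, 0.29, 0.21; O4 -0.46, -0.52, -0.35; C7 0.33, 0.41, 0.42; N3 -0.48, -0.43, -0.50.

N2 is the amide nitrogen, bonded to the formyl carbon C1, and it ends as an imine nitrogen in the product as drawn; at the transition state N2 is more negative than at the reactant end of the path, by 0.13 e, and than at the product end, by 0.14 e. Reactant end of the path, transition state, product end: in that order, the sum of the Wiberg orders of the changing bonds that end at one atom: N2 (N2-H2 and C1-N2): 2.18, 1.71, 1.96, the transition state's the lowest of the three. Where a labelled atom with two or more changing bonds is more negative at the transition state than at either end of the path, the sum of these bonds' orders is lowest at the transition state, by 0.10 or more against both ends, in 95 of every 100 such atoms in the steps computed for this set as this one was, neither lowest nor highest by that much in 5, and highest in 0; N2 belongs to the 95 with the lowest sum at the transition state.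

For the amide oxygen to reach the cumulene carbon while the hydrogen crosses to N3, the computed path has a barrier in electronic energy above the separated molecules at ωB97M-V/def2-TZVP//B3LYP-D3(BJ)/def2-SVP in the gas phase that comes to 41.9 kcal/mol.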